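Reading the drawing first: `[CH:9]#[N+:7][NH-:8].CCC[C:4]1=[CH:1]CCCC1>>CCC[C@:4]12CCCC[C@H:1]1[NH:8][N:7]=[CH:9]2`. C4 carries the propyl group and is a member of the six-membered ring. Its neighbour C1 is also a ring atom and bears one hydrogen. On the other partner, C9 bears one hydrogen, N7 has the formal positive charge, and N8 has the formal negative charge and one hydrogen. Two bonds form, C9-C4 and N8-C1, and a five-membered ring closes. C4-C1 drops to a single bond, and C9-N7 drops to a double bond.

The step drawn here, read from left to right, is a 1,3-dipolar cycloaddition of a nitrile imine to an alkene.

The forecaster reasoned that this small dipole should have a low intrinsic barrier. It expected the three carbon substituents on the double bond to push the barrier up. The forecaster argued that alkyl groups would raise the alkene's occupied orbital and give little help to the unoccupied one. The forecaster judged the bond from C9 to the future quaternary centre at C4 to be the harder choice. It expected a barrier above that of a simple terminal alkene. For the overall energy, the forecaster reasoned that two new sigma bonds and a stable imine-hydrazine ring should outweigh the pi bonds lost from the alkene and from the high-energy dipole. It expected the lost alkene substitution and the quaternary centre to trim the energy released.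

How high is the saddle point? What follows is electronic energy at ωB97M-V/def2-TZVP on geometries from B3LYP-D3(BJ)/def2-SVP in the gas phase, with each barrier counted from the separated molecules, wherever nothing else is named. The calculation places the step at a barrier of 11.6 kcal/mol at ωB97M-V/def2-TZVP//B3LYP-D3(BJ)/def2-SVP in the gas phase, in electronic energy, above the separated molecules. The blind forecast of 15.0 kcal/mol for the barrier in electronic energy above the separated molecules at ωB97M-V/def2-TZVP//B3LYP-D3(BJ)/def2-SVP in the gas phase proved 3.4 kcal/mol too high.

Next, the kinds of energy. Zero-point energy gives a barrier of 12.9 kcal/mol at ωB97M-V/def2-TZVP//B3LYP-D3(BJ)/def2-SVP in the gas phase, in electronic energy with zero-point energy, above the separated molecules. Enthalpy comes next, with a barrier of 12.3 kcal/mol at ωB97M-V/def2-TZVP//B3LYP-D3(BJ)/def2-SVP in the gas phase, in enthalpy, above the separated molecules. The free energy stands at a barrier of 25.0 kcal/mol at ωB97M-V/def2-TZVP//B3LYP-D3(BJ)/def2-SVP in the gas phase, in free energy (harmonic, 1 atm), above the separated molecules. Treating the low modes separately yields a barrier of 25.2 kcal/mol at ωB97M-V/def2-TZVP//B3LYP-D3(BJ)/def2-SVP in the gas phase, in free energy (low modes after Grimme, 1 atm), above the separated molecules. The standard state of a free energy for dissolved molecules is the reference concentration or pressure at which every species is taken to stand when that free energy is quoted. The molar standard state gives a barrier of 23.2 kcal/mol at ωB97M-V/def2-TZVP//B3LYP-D3(BJ)/def2-SVP in the gas phase, in free energy (harmonic, 1 M), above the separated molecules. With the low-mode treatment, the same standard state gives a barrier of 23.3 kcal/mol at ωB97M-V/def2-TZVP//B3LYP-D3(BJ)/def2-SVP in the gas phase, in free energy (low modes after Grimme, 1 M), above the separated molecules.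

Now the same geometries at other levels. Side by side, the barrier in electronic energy above the separated molecules in the gas phase, always with the saddle point and the minima on both sides as optimised at B3LYP-D3(BJ)/def2-SVP, comes to 7.8 kcal/mol at B3LYP-D3(BJ)/def2-SVP, 14.7 kcal/mol at B3LYP/6-31G(d), 13.4 kcal/mol at M06-2X/def2-TZVP, 13.6 kcal/mol at ωB97X-D/def2-TZVP and 11.6 kcal/mol at ωB97M-V/def2-TZVP. Measured against the geometry's own level, in electronic energy in the gas phase, the change from B3LYP-D3(BJ)/def2-SVP to B3LYP/6-31G(d)//B3LYP-D3(BJ)/def2-SVP raises the barrier, counted from the separated molecules, by 6.9 kcal/mol. Likewise, in electronic energy in the gas phase, the change from B3LYP-D3(BJ)/def2-SVP to M06-2X/def2-TZVP//B3LYP-D3(BJ)/def2-SVP raises the barrier, counted from the separated molecules, by 5.6 kcal/mol. The third comparison: in electronic energy in the gas phase, the change from B3LYP-D3(BJ)/def2-SVP to ωB97X-D/def2-TZVP//B3LYP-D3(BJ)/def2-SVP raises the barrier, counted from the separated molecules, by 5.8 kcal/mol.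

Solvent comes last, with two continuum models for each of two solvents. Starting with the first solvent, the barrier, counted from the separated molecules, rises by 1.5 kcal/mol on the way from the gas phase into a conductor-like polarizable continuum model of toluene, at B3LYP-D3(BJ)/def2-SVP, in electronic energy. With its other model, the barrier, counted from the separated molecules, rises by 1.3 kcal/mol on the way from the gas phase into the SMD (solvation model based on density) continuum model of toluene, at B3LYP-D3(BJ)/def2-SVP, in electronic energy. Moving to the second solvent, the barrier, counted from the separated molecules, rises by 2.7 kcal/mol on the way from the gas phase into a conductor-like polarizable continuum model of acetonitrile, at B3LYP-D3(BJ)/def2-SVP, in electronic energy. Its other model completes the set: the barrier, counted from the separated molecules, rises by 2.2 kcal/mol on the way from the gas phase into the SMD (solvation model based on density) continuum model of acetonitrile, at B3LYP-D3(BJ)/def2-SVP, in electronic energy.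

Where does the step lead? The path ends on a -48.8 kcal/mol reaction energy at B3LYP-D3(BJ)/def2-SVP in the gas phase, in electronic energy, between the minima at the two ends of the path. Next comes a -57.0 kcal/mol reaction energy at ωB97M-V/def2-TZVP//B3LYP-D3(BJ)/def2-SVP in the gas phase, in electronic energy, between the minima at the two ends of the path. The calculation also has a -66.2 kcal/mol reaction energy at ωB97M-V/def2-TZVP//B3LYP-D3(BJ)/def2-SVP in the gas phase, in electronic energy, between the separate, relaxed molecules of the two sides. The blind forecast of -46.0 kcal/mol for the reaction energy in electronic energy between the separate, relaxed molecules of the two sides at ωB97M-V/def2-TZVP//B3LYP-D3(BJ)/def2-SVP in the gas phase proved 20.2 kcal/mol too high.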